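Groups at the reacting atoms, as drawn in `[H]/[N:2]=[C-:5]\[NH+:9]=[N:6]\C.[CH4:4]>>[H]/[N:2]=[C:5](\[NH:9][NH:6]C)[CH3:4]`: N6 carries a methyl group, C5 is bonded only to N2 and N9, and C4 is a carbon with four hydrogens, H4 among them. A class here gathers steps in which the same bonds change; in this step a carbon-carbon bond forms, a hydrogen-nitrogen bond forms, a carbon-hydrogen bond breaks and a nitrogen-nitrogen double bond becomes a single bond; its fellow members are steps that start from two molecules, from a public data set, recomputed here. For the class it counts which bonds change and which of them share an atom, nothing else in the molecules; no member has more than 9 non-hydrogen atoms. One molecule is an open chain, N2 to C5 to N9 to N6, neutral overall, with a formal minus on C5 and a formal plus on N9. N2 and N9 each bear one hydrogen, and C5-N2 and N9-N6 are both drawn as double bonds. The partner is methane. C4-C5 forms, joining the methane carbon to the chain atom with the formal minus. C4-H4 breaks, and H4 goes over to N6, where N6-H4 forms. N9-N6 drops to a single bond. The product, `[H]/[N:2]=[C:5](/[CH3:4])[NH:9][NH:6]C`, has no formal charge on any atom: C5 now bears a methyl group beside N2 and N9, and N6 bears the former H4 beside N9 and its own methyl group. Electronic energies in the gas phase, barriers from the separated molecules; both levels on geometries from B3LYP-D3(BJ)/def2-SVP. Between B3LYP/def2-SVP and B3LYP-D3(BJ)/def2-SVP this step's barrier moves by -3.8 kcal/mol: from 23.1 kcal/mol to 19.3 kcal/mol. Among the 44 steps of its class computed alike the median move is -5.6 kcal/mol; between -6.8 kcal/mol and -4.4 kcal/mol lie eight of ten: this step lies over the upper end of that span. In eight of ten or more of these steps the class's median, added to the barrier at B3LYP/def2-SVP, gave the barrier at B3LYP-D3(BJ)/def2-SVP to within 1.2 kcal/mol: on a next step of the class computed alike allow for that much. Left as it stands, this step's 23.1 kcal/mol at B3LYP/def2-SVP lies 3.8 kcal/mol from its barrier at B3LYP-D3(BJ)/def2-SVP; adding the median gives 17.5 kcal/mol and leaves 1.8 kcal/mol: outside the allowance. The 44 steps counted include this step.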